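Question: how does `[H]/N=C/C(C)(C)CNN` fall apart into `CC(C)=CN` and `C=NN`, where along the path does the transition state lie, and how high is the barrier?

Start from the structure as drawn, `[H]/[N:1]=[CH:3]/[C:8](C)(C)[CH2:6][NH:4]N`. The imine nitrogen N1 is doubly bonded to C3 and carries one hydrogen. C3 is attached to C8, a carbon with four carbon neighbours: C3, two methyl groups and the methylene carbon C6. C6 is bonded to N4, and N4 bears both an amino group and the hydrogen H4. Going from H4 through N4, C6, C8 and C3 to N1 gives a chain of six atoms, and at the transition state the reacting atoms form a ring of six atoms. The products tell what has to happen. N1-H4 forms. H4-N4 breaks, and C8-C6 breaks. C6-N4 rises to a double bond, C8-C3 rises to a double bond, and N1-C3 drops to a single bond. One fragment keeps the two methyl groups, the other keeps the amino group.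

What would one expect from the structures alone? The forecaster reasoned that a strong carbon-carbon single bond is given up and that the two new double bonds would repay it only in part. It reasoned that the chain would also have to close up into a compact ring, so the barrier should be large. The forecaster thought the cost should stay somewhat below that of all-carbon relatives, since the hydrogen would travel between two nitrogens and the new carbon-nitrogen double bond should be strong. The forecaster pictured the hydrogen transfer running ahead of the carbon-carbon cleavage, with the rupture of the skeleton expected to be finished only past the saddle point. The hydrogen was expected to be about midway between its two nitrogens at the saddle point, so the transition state should sit near the middle of the path. The path should then look like two stages over one saddle: hydrogen movement, then fragmentation.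

Now the calculation. Two conventions are needed: the level is B3LYP-D3(BJ)/def2-SVP in the gas phase and the energies are given in electronic energy, unless something else is named; a barrier is counted from the minimum at the reactant end of the path. Further, by bond order is meant the Wiberg bond order in the IAO basis, by charge the IAO charge.

Look at the three bonds that form or break, near the reactant end of the path. 2% into the stretch of the path in which the bonds change, the electronic energy at B3LYP-D3(BJ)/def2-SVP in the gas phase stands at 9.5 kcal/mol above the minimum at the reactant end of the path; N1-H4 is 2.01 Å long (bond order 0.06), H4-N4 is 1.03 Å long (0.86), C8-C6 is 1.61 Å long (0.91).

Next comes the top of the profile, where the calculation finds a 34.9 kcal/mol barrier in electronic energy above the minimum at the reactant end of the path at B3LYP-D3(BJ)/def2-SVP in the gas phase. A single-point energy on the same geometry gives a 42.7 kcal/mol barrier in electronic energy above the minimum at the reactant end of the path at ωB97M-V/def2-TZVP//B3LYP-D3(BJ)/def2-SVP in the gas phase. On the height, the blind forecast of 40.0 kcal/mol for the barrier in electronic energy above the minimum at the reactant end of the path at B3LYP-D3(BJ)/def2-SVP in the gas phase was 5.1 kcal/mol too high.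

Where does that top lie? The blind forecast that the transition state would be central holds: judged by how far the bond changes have come, the transition state is central.

Do the N-H bond and the carbon-carbon bond go one after the other? The forecast that H4-N4 would change before C8-C6 along the path stays open: the calculation does not settle it.

As for the form of the path, the forecast that the path would run in two stages does not hold: the path runs in one stage.

What remains is to see where H4 and the two carbons stand near the product end. 98% into the stretch of the path in which the bonds change, the electronic energy at B3LYP-D3(BJ)/def2-SVP in the gas phase stands at 15.6 kcal/mol above the minimum at the reactant end of the path; N1-H4 is 1.02 Å long (bond order 0.87), H4-N4 is 2.08 Å long (0.04), C8-C6 is 2.62 Å long (0.06).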